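The bonds to be made and broken are set out by the atom labels of `[cH:3]1[cH:9][n:1][n:10][cH:11][n:6]1.CC[C:8](C)=[CH2:7]>>CC[C@@:8]1(C)[C@H:11]2[N:10]=[N:1][C@H:9]([CH:3]=[N:6]2)[CH2:7]1`. The step drawn here, read from left to right, is a Diels-Alder reaction of an azine with an alkene. Two bonds have to be made, C9-C7 and C11-C8, and none has to be broken outright; every other change is one of bond order. The azine `[cH:3]1[cH:9][n:1][n:10][cH:11][n:6]1` is a six-membered ring of three carbons and three nitrogens, running C3, C9, N1, N10, C11, N6 and back to C3. N1 and N10 are adjacent, C11 stands between N10 and N6, and C9 stands between N1 and C3. Each of the three ring carbons bears one hydrogen. The alkene `[CH2:7]=[C:8](C)CC` has a terminal methylene, C7, doubly bonded to C8, and C8 bears a methyl group and an ethyl group. C9 and C11 stand opposite each other in the ring: the methylene end C7 attaches to C9, and the substituted end C8 attaches to C11. C7-C8 drops to a single bond. In the ring, C9-N1, N10-C11, C3-C9 and C11-N6 each drop to a single bond, and N1-N10 and C3-N6 each rise to a double bond. What is new in the product `CC[C@:8]1(C)[CH2:7][C@H:9]2[CH:3]=[N:6][C@@H:11]1[N:10]=[N:1]2` is its bicyclic skeleton: C9 and C11 are bridgeheads, each still bearing one hydrogen, linked by three bridges of two atoms each, the pairs N1 and N10, C3 and N6, and C7 and C8. C8 now bears four carbons, and the drawing defines the configuration at C8, C9 and C11. The geometries come from B3LYP-D3(BJ)/def2-SVP; the barriers, electronic energies in the gas phase, count from the separated molecules. Between B3LYP-D3(BJ)/def2-SVP and ωB97M-V/def2-TZVP this step's barrier moves by +4.1 kcal/mol: from 16.9 kcal/mol to 21.0 kcal/mol. Of its class 221 steps are computed alike: for them that move has a median of +4.2 kcal/mol, and eight of ten lie between +3.2 kcal/mol and +6.0 kcal/mol: this step lies inside that span. For a next step of this class computed alike: add the class's median to the barrier at B3LYP-D3(BJ)/def2-SVP and allow for 1.8 kcal/mol: so near the sum came to the barrier at ωB97M-V/def2-TZVP in eight of ten or more of these steps. Tried on this step: 21.1 kcal/mol expected, 21.0 kcal/mol found at ωB97M-V/def2-TZVP: off by 0.1 kcal/mol, inside the allowance.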